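`CC(C)(C)[C@@H:7]1[CH2:8][C:2](=O)[O:4]1`

A tert-butyl group and one hydrogen sit on C7, two hydrogens sit on the neighbouring C8, and C2 bears a carbonyl oxygen outside the ring, in the reaction as drawn: `CC(C)(C)[C@@H:7]1[CH2:8][C:2](=O)[O:4]1>>CC(C)(C)[CH:7]=[CH2:8].O=[C:2]=[O:4]`. The step drawn here, read from left to right, is a loss of carbon dioxide from a beta-lactone ([2+2] cycloreversion to an alkene). The reactant `CC(C)(C)[C@@H:7]1[CH2:8][C:2](=O)[O:4]1` is a saturated four-membered ring of three carbons and one oxygen. Going round the ring, C7 is bonded to C8, C8 to the carbonyl carbon C2, C2 to the ring oxygen O4, and O4 to C7. C2 and O4 are the ester linkage of the ring, and C7 is the carbon on the alkyl side of that oxygen. C7 is the one stereocentre of the molecule, with the tert-butyl group, hydrogen, C8 and O4 as its four different substituents. C8 is a methylene group between C7 and C2. The tert-butyl group lies outside the set of changing bonds: its quaternary carbon is attached to C7, and none of its own bonds is touched. No hydrogen moves either. Two ring bonds break, C8-C2 and C7-O4, and these two share no atom. The other two ring bonds remain, and each gains a bond order: C8-C7 rises to a double bond and O4-C2 rises to a double bond. The ring is gone, and two molecules leave it. In the terminal alkene `[CH2:8]=[CH:7]C(C)(C)C`, C7 bears the tert-butyl group and one hydrogen, and C8 bears two hydrogens. In `O=[C:2]=[O:4]`, C2 bears two doubly bonded oxygens, O4 and the former carbonyl oxygen.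
Gas phase, electronic energies, barriers from the reactant at its lowest located minimum; the geometries come from B3LYP-D3(BJ)/def2-SVP. At B3LYP/def2-SVP this step's barrier is 37.0 kcal/mol, at B3LYP-D3(BJ)/def2-SVP 36.3 kcal/mol: a move by -0.7 kcal/mol. Eight of ten of the 167 steps of its class computed alike show a move between -1.3 kcal/mol and -0.5 kcal/mol, with a median of -0.8 kcal/mol: this step lies inside that span. For a next step of this class computed alike: add the class's median to the barrier at B3LYP/def2-SVP and allow for 0.5 kcal/mol: in eight of ten or more of these steps the sum lay that near the barrier at B3LYP-D3(BJ)/def2-SVP. For this step the sum is 36.2 kcal/mol and the barrier at B3LYP-D3(BJ)/def2-SVP 36.3 kcal/mol: 0.1 kcal/mol apart, within the allowance; taken as it is, the barrier at B3LYP/def2-SVP misses that at B3LYP-D3(BJ)/def2-SVP by 0.7 kcal/mol; this step is one of the 167 steps counted.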